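Here is the problem as it is set. Take the step `[H]/N=[C:8](\[C:9](C)=[N:2]\C)[N:5](C)C>>[H]/N=[C:8]1\[N:2](C)[C:9]1(C)[N:5](C)C`. How high is the barrier, and how long are N5-C9, C8-N2 and N5-C8 at the saddle point? For the convention, energies are given in electronic energy at B3LYP-D3/TZVP in the gas phase, unless something else is named, and a barrier is counted from the reactant as the data set optimised it on its own. The energies are the RGD1 data set's own, at B3LYP-D3/TZVP; the set assigned the saddle point to this reaction with a trained classifier and reports no path followed from it at a DFT level; bond orders and charges are ours, at B3LYP-D3(BJ)/def2-SVP on the data set's geometries.

Now read the structures with me. In the reactant, C8 carries an imino group and the dimethylamino nitrogen N5, and it is bonded to C9. C9 bears a methyl group and is doubly bonded to N2, which has a methyl group of its own. In the product, C8, N2 and C9 make a ring of three atoms, and N5 stands on C9. Which bonds must change? N5-C9 forms, C8-N2 forms, and N5-C8 breaks. In the drawn structures C9-N2 drops to a single bond. The four reacting atoms, C8, C9, N2 and N5, make a ring of four at the saddle point.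

What would you guess from the drawings alone? A forecaster who saw only the structures pictured a bridged arrangement in which the amino nitrogen would sit between its old carbon and its new one. It reasoned that the reactant would give up the delocalisation of the amino lone pair and the conjugation between the two imine units. It thought that the small ring would be costly to make, and that the lone pair of the migrating group should be poorly aligned with either carbon in the bridge. The forecaster judged that the lone pair could nevertheless hold the bridge together, and that the methyl group should help the carbon that receives the nitrogen. The barrier was expected to exceed that of ordinary pericyclic ring closures. For the geometry, the forecaster reasoned that the ring-closing contact should be long and only partly made, and that the new bond of the migrating nitrogen should be somewhat shorter since the migration would run slightly ahead of the closure.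

How high is the climb? The calculation gives a barrier of 75.9 kcal/mol in electronic energy at B3LYP-D3/TZVP in the gas phase (above the reactant as the data set optimised it on its own). On the barrier: the blind forecast of 48.0 kcal/mol for the barrier in electronic energy at B3LYP-D3/TZVP in the gas phase (above the reactant as the data set optimised it on its own) came out 27.9 kcal/mol too low. For the balance of the two sides the calculation gives a 32.3 kcal/mol reaction energy in electronic energy at B3LYP-D3/TZVP in the gas phase (between the molecules of the two sides, each as the data set optimised it on its own). The way back then has a 43.6 kcal/mol reverse barrier in electronic energy at B3LYP-D3/TZVP in the gas phase (above the product as the data set optimised it on its own).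

Where do the three bonds stand at the saddle point? The calculated geometry has 1.62 Å for N5-C9 and 2.55 Å for C8-N2 and 1.52 Å for N5-C8 at the transition state. On the migrating nitrogen's new bond: the forecast of 1.90 Å for N5-C9 came out 0.28 Å too long. On the ring-closing contact: the forecast of 2.05 Å for C8-N2 came out 0.50 Å too short.

How far has each bond changed? A word on the measure: the bond orders are of Wiberg's kind, in the IAO basis and the charges are IAO charges, at B3LYP-D3(BJ)/def2-SVP on the data set's geometries. For the two forming bonds, N5-C9 has made 68% of its change in bond order at the transition state, and C8-N2 has made 17% of its change in bond order. For the breaking bond, N5-C8 has made 29% of its change in bond order. The former double bond appears as C9-N2 with a bond order of 1.52. Over all three, the three forming and breaking bonds have made 38% of their change in bond order on average, and the transition state is early.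

In short: a barrier of 75.9 kcal/mol in electronic energy at B3LYP-D3/TZVP in the gas phase (above the reactant as the data set optimised it on its own); N5-C9 at 1.62 Å and C8-N2 at 2.55 Å and N5-C8 at 1.52 Å at the transition state.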